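Student: What happens at the atoms of this step, and what margin do I keep on its barrier?

Tutor: Take the groups on the reacting carbons as they stand in `C[C:7](C)=[S+:4][O-:3].CC[C:2](C(=O)OC)=[CH2:6]>>CC[C@@:2]1(C(=O)OC)[C:7](C)(C)[S:4][O:3][CH2:6]1`: C7 carries two methyl groups, C2 carries an ethyl group and a methoxycarbonyl group, and C6 is a bare methylene end. As drawn, from left to right, this step is a 1,3-dipolar cycloaddition of a sulfine (a thiocarbonyl oxide) to an alkene. The sulfine `C[C:7](C)=[S+:4][O-:3]` is a chain of three atoms, C7, S4 and O3, with a double bond C7-S4, a formal plus charge on S4 and a formal minus charge on O3. The alkene `[CH2:6]=[C:2](CC)C(=O)OC` brings the double bond C2-C6. Two bonds form: C7-C2 joins the carbon of the sulfine to the substituted carbon of the alkene, and O3-C6 joins the oxygen of the sulfine to the methylene end. C7-S4 drops to a single bond, and C2-C6 drops to a single bond. The product `CC[C@:2]1(C(=O)OC)[CH2:6][O:3][S:4][C:7]1(C)C` is a neutral five-membered ring of C2, C7, S4, O3 and C6, with no formal charge left on S4 or O3. C2 is drawn in it as a stereocentre of one defined configuration.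

One level serves throughout, B3LYP-D3(BJ)/def2-SVP, and the energies are electronic; no structure was relaxed in a solvent model: each such model acts on the gas-phase geometries as they are; barriers are heights above the separated molecules. This step's barrier stands at 8.5 kcal/mol in the gas phase and at 10.1 kcal/mol in a conductor-like polarizable continuum model of toluene; that makes a shift of +1.6 kcal/mol. With 492 steps of this class counted, the same change of medium shifts the barrier by +1.3 kcal/mol in the median, and by +0.7 kcal/mol to +1.9 kcal/mol in eight of ten; this step, itself counted, lies within that span. Should a further step of the class come up, the barrier in the conductor-like model of toluene is estimated as the one in the gas phase plus 1.3 kcal/mol; the margin on that is 0.6 kcal/mol (so far does the span reach from its median); the margin is on the shift alone, not on how true the continuum model is. With this step's own numbers the rule reads 8.5 kcal/mol plus 1.3 kcal/mol, or 9.8 kcal/mol, and the calculation in the conductor-like model of toluene has 10.1 kcal/mol, and that leaves 0.3 kcal/mol, inside the margin; with nothing added the gap would be 1.6 kcal/mol. A basis as small as def2-SVP describes oxidised sulfur poorly. On the same geometries the more reliable ωB97M-V/def2-TZVP gives this step a gas-phase barrier of 21.0 kcal/mol.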